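`CC[B:1](CC)[CH2:7][C:6](C)=[O:5]>>CC[B:1](CC)[O:5][C:6](C)=[CH2:7]`

`C[C:6](=[O:5])[CH2:7][B:1](c1cccnc1)c1cccnc1>>C[C:6]([O:5][B:1](c1cccnc1)c1cccnc1)=[CH2:7]`

The two reactions drawn here belong to one class: read from left to right, each is a 1,3-shift of boron from carbon to oxygen in an alpha-boryl ketone. Both reactions share one reacting chain. The boron atom B1 is bonded to the methylene carbon C7, C7 is bonded to the carbonyl carbon C6, and C6 bears the oxygen O5 and a methyl group. Each reactant is thus a ketone, an acetone skeleton with a boryl group on C7. In both reactions B1-O5 forms and B1-C7 breaks. C6-O5 drops to a single bond, and C7-C6 rises to a double bond. The methyl group on C6 stays in place as drawn. The one change from member to member is the pair of groups on B1, the atom that gains one bond and loses another. In the ethyl member B1 carries two ethyl groups, each attached through its methylene carbon. In the 3-pyridyl member B1 carries two 3-pyridyl groups. A 3-pyridyl group is a pyridine ring of six atoms, one of them nitrogen. Its point of attachment is a ring carbon separated from the ring nitrogen by one other ring carbon. These groups keep their bonds to B1 throughout the drawn reaction. Each product is a boron enolate of acetone, in which O5 links B1 to C6 and C7 is a terminal methylene carbon. The ethyl member gives the diethylboron enolate, and the 3-pyridyl member gives the di(3-pyridyl)boron enolate.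

The two barriers have the same kind of zero: the reactant at its lowest located minimum; no lower barrier is named where the two lie within 1.0 kcal/mol; every barrier below is an electronic energy at B3LYP-D3(BJ)/def2-SVP; the geometries come from the gas phase for both media. In the gas phase the calculation gives 10.0 kcal/mol for the ethyl member and 11.7 kcal/mol for the 3-pyridyl member; between the two lies a gap of 1.7 kcal/mol, the ethyl member being the lower. In a conductor-like polarizable continuum model of toluene the barrier is 10.5 kcal/mol for the ethyl member and 11.3 kcal/mol for the 3-pyridyl member; with 0.8 kcal/mol between the two, the barriers are too close to call. With the change of medium the ethyl member's barrier moves by +0.5 kcal/mol and the 3-pyridyl member's by -0.4 kcal/mol: the gap (the 3-pyridyl member's barrier less the ethyl member's) goes from +1.7 kcal/mol to +0.8 kcal/mol and so moves by 0.9 kcal/mol. With 30 pairs of 35 reactions of this class counted, barriers move by 0.5 kcal/mol in the median, gaps by 0.3 kcal/mol, each taken without its sign; in eight of ten pairs the gap moves by 0.8 kcal/mol at most; where the gap is called in the gas phase, in 23 pairs, the order holds in the conductor-like model of toluene in 22, turns in none and is too close to call in 1; this pair is one of those counted. Where a further pair of the class comes in, the estimate of the gap in the conductor-like model of toluene is the gap in the gas phase, to within 0.8 kcal/mol in eight cases of ten; a barrier by itself moves by 0.5 kcal/mol in the median, more than a gap (0.3 kcal/mol) but less than twice as far; these numbers are on the change of medium alone, not on how true the continuum model is. The gap of this pair moves by 0.9 kcal/mol, which lies beyond the 0.8 kcal/mol that covers eight cases of ten; the order of the two is called in the gas phase and too close to call in the conductor-like model of toluene.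

How often such an estimate holds was counted on some computed cases of the class; for further cases it may hold less often.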